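`O=c1o[cH:6][cH:2][cH:8][cH:7]1.C/[CH:1]=[CH:3]/[N+](=O)[O-]`

The bonds to be made, C7-C3 and C6-C1, and those to be broken are read from the drawn reaction: `O=c1o[cH:6][cH:2][cH:8][cH:7]1.C/[CH:1]=[CH:3]/[N+](=O)[O-]>>C[C@H:1]1[C@H:6]2OC(=O)[C@H:7]([CH:8]=[CH:2]2)[C@@H:3]1[N+](=O)[O-]`. As drawn, from left to right, this step is a Diels-Alder reaction of a 2-pyrone with an alkene.

On the left stands the pyrone `O=c1[cH:7][cH:8][cH:2][cH:6]o1`, a six-membered ring of five carbons and one oxygen. Its ring oxygen is bonded to C6 and to a carbonyl carbon, and that carbonyl carbon is bonded to C7. The ring is drawn with double bonds between C6 and C2 and between C8 and C7. Beside it stands the nitroalkene `C/[CH:1]=[CH:3]/[N+](=O)[O-]`, in which C1 carries the methyl group and C3 the nitro group, trans across their double bond. On the right stands `C[C@@H:1]1[C@@H:3]([N+](=O)[O-])[C@H:7]2[CH:8]=[CH:2][C@@H:6]1OC2=O`, a bicyclic lactone. Its new six-membered carbocycle runs through C1, C6, C2, C8, C7 and C3, and the oxygen and the carbonyl carbon bridge C6 and C7. No bond is lost outright and no atom leaves either partner. C3-C1 drops to a single bond. C2-C6 and C7-C8 each drop to a single bond, and C8-C2 rises to a double bond. In the product, C1 and C3 are ring carbons that carry the methyl group and the nitro group, each with one hydrogen.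

Reaction energies are differences between the separate, relaxed molecules of the two sides; the geometries come from B3LYP-D3(BJ)/def2-SVP and stay the same at both levels; the energies are electronic, in the gas phase. The reaction energy of this step is -25.3 kcal/mol at M06-2X/def2-TZVP, -29.3 kcal/mol at ωB97M-V/def2-TZVP; that is a shift of -4.0 kcal/mol. In this class, with 317 steps counted, the median shift is -4.1 kcal/mol and eight of ten fall between -4.7 kcal/mol and -3.5 kcal/mol; among those counted, this step lies inside that span. With a further step of this class in hand, the reaction energy at ωB97M-V/def2-TZVP is estimated as the one at M06-2X/def2-TZVP less 4.1 kcal/mol; the margin is 0.6 kcal/mol, that span's farthest reach from its median; the margin tells how well the one level can stand in for the other in this class, not how accurate either is. For this step the rule yields -25.3 kcal/mol less 4.1 kcal/mol, that is -29.4 kcal/mol; the calculation at ωB97M-V/def2-TZVP has -29.3 kcal/mol; the difference, 0.1 kcal/mol, is inside the margin.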